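`COC(=O)[C:1]1=[C:9](c2ccco2)[CH2:8][O:6][C:7](=O)[CH2:5]1`

Two bonds have to break here, C5-C7 and C8-O6, and none has to form, as you can read from the labels in `COC(=O)[C:1]1=[C:9](c2ccco2)[CH2:8][O:6][C:7](=O)[CH2:5]1>>COC(=O)[C:1]([C:9](c1ccco1)=[CH2:8])=[CH2:5].O=[C:7]=[O:6]`. Let's walk round the ring on the left. It has six members: C1, C9, C8, O6, C7 and C5. C1 carries the ester group, C9 carries the furan ring, and C7 carries a carbonyl oxygen. What happens to the bonds that stay? C5-C1 rises to a double bond, and so does C9-C8. C1-C9 drops to a single bond. O6-C7 rises to a double bond. On the right you have an open chain with two methylene ends, C5 and C8, and a molecule of carbon dioxide built from C7, O6 and the carbonyl oxygen.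

The step drawn here, read from left to right, is a retro-hetero-Diels-Alder loss of carbon dioxide from a 3,6-dihydro-2-pyranone to a diene.

You find the saddle point and the minima on both sides by optimising at B3LYP-D3(BJ)/def2-SVP, and every other level in this case is a single point on those geometries. So what do you want to ask? How high is the barrier at the geometry's own level? What is the reaction energy there? And how far do both numbers shift at the other levels?

Barriers are counted from the reactant at its lowest located minimum; unless something else is named they are given in electronic energy, in the gas phase, at B3LYP-D3(BJ)/def2-SVP. For the saddle point, the calculation gives a barrier in electronic energy above the reactant at its lowest located minimum at B3LYP-D3(BJ)/def2-SVP in the gas phase that comes to 46.6 kcal/mol. Between the two sides stands a 6.6 kcal/mol reaction energy in electronic energy between the separate, relaxed molecules of the two sides at B3LYP-D3(BJ)/def2-SVP in the gas phase.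

Now let's take one basis set after another. The first single point brings a barrier in electronic energy above the reactant at its lowest located minimum at B3LYP-D3(BJ)/6-31G(d)//B3LYP-D3(BJ)/def2-SVP in the gas phase that comes to 45.4 kcal/mol. For the two sides you now have a 7.4 kcal/mol reaction energy in electronic energy between the separate, relaxed molecules of the two sides at B3LYP-D3(BJ)/6-31G(d)//B3LYP-D3(BJ)/def2-SVP in the gas phase. What is the shift? In electronic energy in the gas phase, the change from B3LYP-D3(BJ)/def2-SVP to B3LYP-D3(BJ)/6-31G(d)//B3LYP-D3(BJ)/def2-SVP lowers the barrier, counted from the reactant at its lowest located minimum, by 1.2 kcal/mol.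

The second single point brings a barrier in electronic energy above the reactant at its lowest located minimum at B3LYP-D3(BJ)/def2-TZVP//B3LYP-D3(BJ)/def2-SVP in the gas phase that comes to 41.9 kcal/mol. Its entry for the two sides is a -1.0 kcal/mol reaction energy in electronic energy between the separate, relaxed molecules of the two sides at B3LYP-D3(BJ)/def2-TZVP//B3LYP-D3(BJ)/def2-SVP in the gas phase. And the shift this time? In electronic energy in the gas phase, the change from B3LYP-D3(BJ)/def2-SVP to B3LYP-D3(BJ)/def2-TZVP//B3LYP-D3(BJ)/def2-SVP lowers the barrier, counted from the reactant at its lowest located minimum, by 4.7 kcal/mol. Outside that comparison, ωB97M-V/def2-TZVP gives this step a reaction energy of +2.1 kcal/mol on the same geometries. Whether the step is uphill or downhill therefore depends on the level. ωB97M-V/def2-TZVP also gives this step a barrier of 49.3 kcal/mol.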